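The bonds to make and break are read from `C[C:4](=[O:7])[CH:5]=[C:2]=[O:9].C/[N:10]=[CH:8]/c1ccc(Cl)cc1>>C[C:4]1=[CH:5][C:2](=[O:9])[N:10](C)[C@@H:8](c2ccc(Cl)cc2)[O:7]1`: O7-C8 and C2-N10 are made, and no atom pair on the left loses its bond entirely. The step drawn here, read from left to right, is a [4+2] cycloaddition of an alpha-oxoketene with an imine to a 2,3-dihydro-1,3-oxazin-4-one.

Two molecules stand on the left. The alpha-oxoketene `C[C:4](=[O:7])[CH:5]=[C:2]=[O:9]` is an open chain: C4 carries a methyl group and O7 as a ketone oxygen, and it is joined to C5, which has one hydrogen; C5 is doubly bonded to C2, and C2 is doubly bonded to O9. The imine `C/[N:10]=[CH:8]/c1ccc(Cl)cc1` has C8 doubly bonded to N10; C8 bears one hydrogen and a para-chlorophenyl group, and N10 bears a methyl group.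

One molecule stands on the right, `C[C:4]1=[CH:5][C:2](=[O:9])[N:10](C)[C@@H:8](c2ccc(Cl)cc2)[O:7]1`. It contains a six-membered ring with one oxygen and one nitrogen among its members. The ring runs from O7 through C4, C5, C2, N10 and C8 back to O7. Along it, O7-C4 drops to a single bond, C5-C2 drops to a single bond and C8-N10 drops to a single bond, while C4-C5 rises to a double bond. C4 now holds its methyl group, O7 and C5. C2 carries O9 and N10, an amide unit within the ring. N10 is bonded to C2, C8 and its methyl group. C8 is bonded to O7, N10, its hydrogen and the para-chlorophenyl group, and it is a stereocentre, drawn in one configuration.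

Each reaction energy is taken between the separate, relaxed molecules of the two sides; both levels are run on one set of geometries, from B3LYP-D3(BJ)/def2-SVP; all energies are electronic energies in the gas phase. From B3LYP-D3(BJ)/def2-SVP to B3LYP-D3(BJ)/def2-TZVP this step's reaction energy goes from -37.9 kcal/mol to -29.3 kcal/mol; the shift is +8.6 kcal/mol. For this class (40 counted steps), the median shift is +11.1 kcal/mol, with eight of ten between +8.6 kcal/mol and +12.3 kcal/mol; this step, one of those counted, lies at the lower end of that span. For a further step of this class, the estimate of the reaction energy at B3LYP-D3(BJ)/def2-TZVP is the value at B3LYP-D3(BJ)/def2-SVP plus 11.1 kcal/mol, allowing 2.5 kcal/mol, as far as that span reaches from the median; the margin tells how well the one level can stand in for the other in this class, not how accurate either is. This step by the rule: -37.9 kcal/mol plus 11.1 kcal/mol comes to -26.8 kcal/mol, where B3LYP-D3(BJ)/def2-TZVP gives -29.3 kcal/mol; the difference, 2.5 kcal/mol, is inside the margin.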